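`Fc1ccc([C:9]#[N+:3][O-:1])cc1.Br[C:7]#[CH:5]>>Fc1ccc(-[c:9]2[n:3][o:1][cH:5][c:7]2Br)cc1`

`Fc1ccc([C:9]#[N+:3][O-:1])cc1.FC(F)(F)[C:7]#[CH:5]>>Fc1ccc(-[c:9]2[n:3][o:1][cH:5][c:7]2C(F)(F)F)cc1`

Each of the two reactions drawn here, read from left to right, is a 1,3-dipolar cycloaddition of a nitrile oxide to an alkyne.

The nitrile oxide is the same in both the bromo member and the trifluoromethyl member: a benzene ring with a fluorine atom opposite the point of attachment, and on that ring C9, joined by a triple bond to N3. N3 carries the positive formal charge and is joined in turn to O1, which carries the negative one. The partner in each case is a terminal alkyne, with a triple bond C7-C5 and a hydrogen on C5. The same two bonds form in both members: C9-C7 and O1-C5. No bond breaks as drawn. C9-N3 and C7-C5, triple bonds in the reactants, end up as bonds of the new ring.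

The one group that is changed sits on C7. In the bromo member it is a bromine atom. In the trifluoromethyl member it is a trifluoromethyl group, attached through its carbon, which carries three fluorines. C7 is one of the atoms that takes a new bond, and the changed group stands directly on it. Each product is an isoxazole, a ring of five atoms running O1, N3, C9, C7, C5 and back to O1. The fluorophenyl ring stays on C9, the changed group stays on C7, and C5 keeps its hydrogen.

The numbers compared are barriers at B3LYP-D3(BJ)/def2-SVP in the gas phase; both members' barriers are counted from the separated molecules; no lower barrier is named where the two lie within 1.0 kcal/mol; the geometries come from B3LYP-D3(BJ)/def2-SVP for both kinds of energy, the harmonic frequencies from the same level; the free energies are for 298.15 K, each molecule taken as an ideal gas at 1 atm; the free energy, unlike the electronic energy, counts that two separate molecules give up free motion to reach one saddle point.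

For the bromo member the barrier in electronic energy is 11.2 kcal/mol, for the trifluoromethyl member it is 6.7 kcal/mol: the two lie 4.5 kcal/mol apart, and the trifluoromethyl member has the lower barrier.

The barriers in free energy are 21.9 kcal/mol for the bromo member and 18.3 kcal/mol for the trifluoromethyl member: the trifluoromethyl member has the lower barrier, by 3.6 kcal/mol.

From electronic energy to free energy the bromo member's barrier moves by +10.7 kcal/mol and the trifluoromethyl member's by +11.6 kcal/mol: the gap (the trifluoromethyl member's barrier less the bromo member's) goes from -4.5 kcal/mol to -3.6 kcal/mol and so moves by 0.9 kcal/mol.

Across 182 counted pairs of 139 reactions in this class, the median size of a barrier's move is 12.2 kcal/mol, that of a gap's move 0.6 kcal/mol; 1.2 kcal/mol or less is the move of eight gaps in ten; counted over the 99 pairs whose gap is called in electronic energy: the same order in free energy in 81, the other order in 1, too close to call in 17; this pair is among those counted.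

Where a further pair of the class comes in, the estimate of the gap in free energy is the gap in electronic energy, to within 1.2 kcal/mol in eight cases of ten; a single barrier is another matter: its median move, 12.2 kcal/mol, is at least twice the gap's, 0.6 kcal/mol; what is counted is what the change of the kind of energy does to a pair's gap, not the error of the harmonic treatment.

Here the gap moves by 0.9 kcal/mol, which is within the allowance of 1.2 kcal/mol; the trifluoromethyl member has the lower barrier in electronic energy and in free energy alike: the order holds.

How often such an estimate holds was counted on some computed cases of the class; for further cases it may hold less often.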